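On the azide `COC(=O)[N:2]=[N+:6]=[N-:9]` the ester group, a methoxycarbonyl unit, sits on N2, the nitrogen at one end of the chain of N2, N6 and N9. N9, at the other end, carries no substituent. The partner `C=CC[CH:5]=[CH2:3]` holds two carbon-carbon double bonds, kept apart by one methylene group. The reacting one is C3-C5: C3 is a methylene end bearing only hydrogens, and C5 carries a three-carbon chain that ends in the second double bond. The reaction as drawn is `COC(=O)[N:2]=[N+:6]=[N-:9].C=CC[CH:5]=[CH2:3]>>C=CC[C@@H:5]1[N:9]=[N:6][N:2](C(=O)OC)[CH2:3]1`. The step drawn here, read from left to right, is a 1,3-dipolar cycloaddition of an azide to an alkene.

Two bonds form, N2-C3 and N9-C5. The nitrogen with the ester group ends up on the methylene end, and the unsubstituted nitrogen on the carbon with the chain. N2 is bonded to the ester carbon and to N6, and it keeps both neighbours in the product, where C3 joins them as a third. N9 has N6 as its only neighbour in the azide; in the product C5 is its second. C3-C5 drops to a single bond, and N2-N6 drops to a single bond too. The product as drawn holds a ring of five atoms, three nitrogens and two carbons. The ester group and the chain's own double bond stand in it unchanged, and C5 is a stereocentre there.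

The drawing leaves the energies open, and the lengths of the new bonds along the way. For these the calculation is the source. Energies are given in electronic energy at B3LYP-D3(BJ)/def2-SVP in the gas phase, unless something else is named, and a barrier is counted from the complex of the two partners. Bond orders are Wiberg bond orders in the IAO basis and charges are IAO charges. The atoms to watch are N2 and C3, and N9 and C5, the pairs that end up bonded. In the calculation, at 3% of the stretch of the path in which the bonds change the electronic energy at B3LYP-D3(BJ)/def2-SVP in the gas phase is 11.6 kcal/mol above the complex of the two partners, with N2-C3 at 2.52 Å (bond order 0.06), N9-C5 at 2.68 Å (0.05).

Where does the transition state lie? The transition state lies at 45% of the stretch of the path in which the bonds change. How high does it stand? The calculation gives a 19.2 kcal/mol barrier in electronic energy above the complex of the two partners at B3LYP-D3(BJ)/def2-SVP in the gas phase. Beside that barrier stands a 24.5 kcal/mol barrier in electronic energy above the complex of the two partners at ωB97M-V/def2-TZVP//B3LYP-D3(BJ)/def2-SVP in the gas phase. How far have the bond changes come at the transition state? Judged by how far the bond changes have come at the transition state, 33% on average (under 40% early, over 60% late), the transition state is early; the per cent of the stretch says where it lies on the way, which is another measure. Along the path the bonds change in one stage.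

The bonds to look at again are N2-C3 and N9-C5, the two that close the ring. Then, on the computed path, at 96% of the stretch of the path in which the bonds change the electronic energy at B3LYP-D3(BJ)/def2-SVP in the gas phase is 12.3 kcal/mol below the complex of the two partners, with N2-C3 at 1.63 Å (bond order 0.88), N9-C5 at 1.57 Å (0.92). The point at 96% of that stretch is not the path's end: its energy stands 12.0 kcal/mol above the minimum at the product end of the path. The step carries a -24.3 kcal/mol reaction energy in electronic energy between the minima at the two ends of the path at B3LYP-D3(BJ)/def2-SVP in the gas phase.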